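`CC(=O)O/[CH:1]=[CH:3]/[CH:9]=[CH2:6].C[C:4](c1ccco1)=[S:7]`

What does trading the 2-furyl group on C4 for a phenyl group do to this cycloaddition, and which of the two new bonds shows it? The two reactions, drawn with labels, are `CC(=O)O/[CH:1]=[CH:3]/[CH:9]=[CH2:6].C[C:4](c1ccco1)=[S:7]>>CC(=O)O[C@@H:1]1[CH:3]=[CH:9][CH2:6][S:7][C@:4]1(C)c1ccco1` for the 2-furyl member and `CC(=O)O/[CH:1]=[CH:3]/[CH:9]=[CH2:6].C[C:4](c1ccccc1)=[S:7]>>CC(=O)O[C@@H:1]1[CH:3]=[CH:9][CH2:6][S:7][C@:4]1(C)c1ccccc1` for the phenyl member. The diene `[CH2:6]=[CH:9]/[CH:3]=[CH:1]/OC(C)=O` serves both members, with the acetoxy group on C1 and a methylene end at C6. The other partner, `C[C:4](=[S:7])c1ccco1` or `C[C:4](=[S:7])c1ccccc1`, has a double bond between C4 and S7, and C4 carries a methyl group and the varied ring.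

Reading the drawings: two bonds form, C1-C4 and C6-S7, and they close a product ring of six atoms. In the same step C4-S7 drops to a single bond, C1-C3 and C9-C6 drop to single bonds, and C3-C9 rises to a double bond. So the change sits directly on an atom that gains a bond, and the other new bond starts at S7, the neighbour of C4.

Open points for my notes: does the barrier move at all, and in which direction? Does the bond at C4 respond, or the one at S7? Does the step end somewhere else?

For the energies, unless something else is named, an energy here is an electronic energy at ωB97M-V/def2-TZVP on geometries from B3LYP-D3(BJ)/def2-SVP in the gas phase and a barrier is counted from the separated molecules. Each member's transition state is the endo one; the exo paths are not compared here. On the barrier itself, going from the 2-furyl member to the phenyl member lowers the barrier in electronic energy above the separated molecules at ωB97M-V/def2-TZVP//B3LYP-D3(BJ)/def2-SVP in the gas phase by 2.2 kcal/mol, from 15.1 kcal/mol to 12.9 kcal/mol.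

Now the transition states, bond by bond. Bond orders are Wiberg bond orders in the IAO basis, at B3LYP-D3(BJ)/def2-SVP. The group stands on C4. The bond to ask about next is C1-C4, and then C6-S7. The 2-furyl member has lengths of 2.49 Å for C1-C4 and 2.17 Å for C6-S7 at the transition state of the 2-furyl member, and the phenyl member has lengths of 2.50 Å for C1-C4 and 2.23 Å for C6-S7 at the transition state of the phenyl member. Set side by side, the two members are about the same in the C1-C4 distance, the mean share of their change in bond order that the two forming bonds have made and the synchronicity, all at the transition state. The contrast lies at the sulfur end: C6-S7 at the transition state of the 2-furyl member, 2.17 Å, is shorter than that bond at the transition state of the phenyl member, 2.23 Å.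

Which new bond has come further in each member? Taking them in turn, at the transition state of the 2-furyl member, C6-S7 is further along than C1-C4, and at the transition state of the phenyl member, C1-C4 is less advanced than C6-S7.

Where does the step end? The reaction energy in electronic energy between the separate, relaxed molecules of the two sides at ωB97M-V/def2-TZVP//B3LYP-D3(BJ)/def2-SVP in the gas phase for the phenyl member, -37.2 kcal/mol, is lower than that for the 2-furyl member, -35.7 kcal/mol.

The last pair of barriers to set beside the first: the barrier in electronic energy above the separated molecules at B3LYP-D3(BJ)/def2-SVP in the gas phase for the phenyl member, 5.1 kcal/mol, is lower than that for the 2-furyl member, 7.0 kcal/mol.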